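Take the bonds to be made and broken in `COC(=O)[CH:6]=[C:5](C)C.C[C:8](=[O:10])[O:7][OH:1]>>COC(=O)[C@@H:6]1[C:5](C)(C)[O:1]1.C[C:8]([OH:10])=[O:7]`: C6-O1, C5-O1 and H1-O10 form, while O1-H1 and O1-O7 break. The step drawn here, read from left to right, is an epoxidation of an alkene by a peracid (the Prilezhaev reaction).

On the left stand two molecules. `COC(=O)[CH:6]=[C:5](C)C` is a methyl ester with its carbon-carbon double bond between C6 and C5. C6 carries one hydrogen and the ester group; C5 carries two methyl groups and no hydrogen. The ester group, with its methoxy group, takes no part in the bond changes as drawn. `C[C:8](=[O:10])[O:7][OH:1]` is peracetic acid. Its C8 holds a methyl group, a double bond to O10 and a single bond to O7; O7 is tied to O1, and O1 bears H1.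

O1 is the oxygen that the alkene takes up, and O7 remains on C8. H1 leaves O1 and lands on O10, the carbonyl oxygen of the same molecule. Around C8 the bonding changes over: C8-O10 drops to a single bond and O7-C8 rises to a double bond. On the alkene side, C6-C5 drops to a single bond.

What is new in the product is a three-membered ring of C5, C6 and O1, in which C6 bears its hydrogen and the ester group, C5 its two methyl groups, and C6 is a stereocentre as drawn. The other product is acetic acid, with the former H1 on O10 and O7 as its carbonyl oxygen.

Barriers from the separated molecules, in electronic energy, in the gas phase, on geometries optimised at B3LYP-D3(BJ)/def2-SVP. Between B3LYP/def2-SVP and B3LYP-D3(BJ)/def2-SVP this step's barrier moves by -5.0 kcal/mol: from 17.6 kcal/mol to 12.6 kcal/mol. Over 149 steps of the class, computed alike, that change has a median of -4.3 kcal/mol; its middle eight tenths run from -5.4 kcal/mol to -3.5 kcal/mol: this step lies inside that span. For a next step of this class computed alike: add the class's median to the barrier at B3LYP/def2-SVP and allow for 1.1 kcal/mol: so near the sum came to the barrier at B3LYP-D3(BJ)/def2-SVP in eight of ten or more of these steps. For this step too the sum came within the allowance: 13.3 kcal/mol, 0.7 kcal/mol from its barrier at B3LYP-D3(BJ)/def2-SVP.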